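Look first at what hangs on each reacting atom. In `c1csc([C:5]#[N+:4][O-:9])c1` C5 carries a thiophene ring through the ring's carbon next to sulfur, and a triple bond joins C5 to N4, which bears the formal plus charge and holds O9 with the formal minus charge. In `CS(=O)(=O)/[CH:7]=[CH:1]/C` the double bond runs between C7 and C1: C7 carries a methylsulfonyl group and a hydrogen, C1 a methyl group and a hydrogen. The whole step as drawn is `c1csc([C:5]#[N+:4][O-:9])c1.CS(=O)(=O)/[CH:7]=[CH:1]/C>>CS(=O)(=O)[C@@H:7]1[C:5](c2cccs2)=[N:4][O:9][C@H:1]1C`.

As drawn, from left to right, this step is a 1,3-dipolar cycloaddition of a nitrile oxide to an alkene.

Two bonds form, C5-C7 and O9-C1. On the right of the arrow C5-N4 is a double bond and C7-C1 drops to a single bond. O9-N4 is a single bond on both sides. The product is a ring of five atoms, with the ring oxygen bonded to the ring nitrogen. The thiophene ring stays on C5, the methylsulfonyl group on C7 and the methyl group on C1. What the drawing leaves open is the timing of C5-C7 and O9-C1 and the height of the climb.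

The level is B3LYP-D3(BJ)/def2-SVP in the gas phase, the energies are given in electronic energy and a barrier is counted from the complex of the two partners, unless something else is named. Throughout, by bond order is meant the Wiberg bond order in the IAO basis.

Where does the transition state lie? The transition state is reached at 40% of the stretch of the path in which the bonds change. How long are C5-C7 and O9-C1 there? At 40% of the stretch of the path in which the bonds change, the electronic energy at B3LYP-D3(BJ)/def2-SVP in the gas phase is 16.4 kcal/mol above the complex of the two partners, with C5-C7 at 2.27 Å (bond order 0.27), O9-C1 at 2.11 Å (0.29). How far along are the two new bonds at that point? At the transition state the two forming bonds stand, on average, at 30% of their change in bond order; under 40% counts as early and over 60% as late, so it is early; the per cent of the stretch measures something else, the place on the way. Which of the two has come further? At the transition state, O9-C1 and C5-C7 are about equally far along.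

The climb to this transition state comes out as a 16.4 kcal/mol barrier above the complex of the two partners, in electronic energy at B3LYP-D3(BJ)/def2-SVP in the gas phase. A second method on that geometry gives an 18.1 kcal/mol barrier above the complex of the two partners, in electronic energy at ωB97M-V/def2-TZVP//B3LYP-D3(BJ)/def2-SVP in the gas phase.

Do C5-C7 and O9-C1 change together or one after the other? Along the path O9-C1 and C5-C7 change together. In figures, C5-C7 has made half of its change by 56% of the stretch of the path in which the bonds change, and O9-C1 has made half of its change by 55% of that stretch. Along the path the bonds change in one stage.

The atoms to watch next are C5 and C7, then O9 and C1. At 50% of the stretch of the path in which the bonds change, the electronic energy at B3LYP-D3(BJ)/def2-SVP in the gas phase is 15.2 kcal/mol above the complex of the two partners, with C5-C7 at 2.15 Å (bond order 0.41), O9-C1 at 2.02 Å (0.40).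

Then look again at C5-C7 and O9-C1, the bonds that close the ring. At 96% of that stretch the energy is -17.5 kcal/mol, with C5-C7 at 1.63 Å (bond order 0.92), O9-C1 at 1.55 Å (0.85).

At 96% of that stretch the path is not yet at its end: the energy there lies 14.3 kcal/mol above the minimum at the product end of the path. The step has a reaction energy that comes to -31.8 kcal/mol between the minima at the two ends of the path, in electronic energy at B3LYP-D3(BJ)/def2-SVP in the gas phase. With the geometries unchanged, a better level, ωB97M-V/def2-TZVP, gives this step a reaction energy of -39.5 kcal/mol.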